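`CC(=O)[CH:3]=[N+:8]=[N-:9].CC(=O)[C:4](C)=[CH2:2]`

Two acetyl groups sit at the reacting atoms as drawn, one on C3 and one on C4, and C4 carries a methyl group as well: `CC(=O)[CH:3]=[N+:8]=[N-:9].CC(=O)[C:4](C)=[CH2:2]>>CC(=O)[C@@H:3]1[N:8]=[N:9][C@:4](C)(C(C)=O)[CH2:2]1`. The step drawn here, read from left to right, is a 1,3-dipolar cycloaddition of a diazo compound to an alkene.

Note to self, the partners atom by atom. The diazo compound is `CC(=O)[CH:3]=[N+:8]=[N-:9]`, diazoacetone. Its reacting part is a chain of three atoms, C3, N8 and N9, drawn with a double bond from C3 to N8 and another from N8 to N9. C3 carries one hydrogen and the carbonyl carbon of its acetyl group. N8 bears a formal positive charge; N9, the end of the chain, bears a formal negative charge. The alkene is `[CH2:2]=[C:4](C)C(C)=O`, with its double bond between C2 and C4. C2 is a terminal methylene carbon with two hydrogens on it. C4 has no hydrogen: it carries the methyl group and the carbonyl carbon of the second acetyl group. Neither acetyl group has a bond that changes in this step.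

Now the bonds. Two bonds form: C3-C2 joins the diazo carbon to the methylene end of the alkene, and N9-C4 joins the end nitrogen to the carbon with the two substituents. C3-N8 drops to a single bond, and C2-C4 drops to a single bond. N8-N9 is drawn double on both sides of the arrow, and the formal charges on N8 and N9 are gone from the drawn product. The product `CC(=O)[C@H:3]1[CH2:2][C@@:4](C)(C(C)=O)[N:9]=[N:8]1` holds a new five-membered ring of three carbons and two nitrogens. In it, C3 bears its hydrogen and acetyl group, C4 bears its methyl and acetyl groups, and both are drawn as stereocentres.

The geometries come from B3LYP-D3(BJ)/def2-SVP; the barriers, electronic energies in the gas phase, count from the separated molecules. At B3LYP/def2-SVP this step's barrier is 17.3 kcal/mol, at B3LYP-D3(BJ)/def2-SVP 8.4 kcal/mol: a move by -8.9 kcal/mol. Over 633 steps of the class, computed alike, that change has a median of -8.4 kcal/mol; its middle eight tenths run from -10.2 kcal/mol to -6.8 kcal/mol: this step lies inside that span. What to allow for on a next step of this class computed alike: 1.8 kcal/mol around the barrier at B3LYP/def2-SVP with the class's median added, as in eight of ten or more of these steps. This step's own sum, 8.9 kcal/mol, misses its barrier at B3LYP-D3(BJ)/def2-SVP by 0.5 kcal/mol: within the allowance.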